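The bonds to make in `[N-:2]=[N+:8]=[O:6].COC(=O)[C:3](NC(C)=O)=[CH2:1]>>COC(=O)[C@:3]1(NC(C)=O)[N:2]=[N:8][O:6][CH2:1]1` are O6-C1 and N2-C3; C1-C3 drops to a single bond and O6-N8 drops to a single bond. The step drawn here, read from left to right, is a 1,3-dipolar cycloaddition of nitrous oxide to an alkene.

The left side holds two molecules. Nitrous oxide is a chain of three atoms, N2, N8 and O6, with a negative formal charge on the end nitrogen N2 and a positive one on the middle nitrogen N8. The alkene has an unsubstituted methylene end, C1, doubly bonded to C3. C3 carries two groups: a methyl ester, joined through its carbonyl carbon, and an acetamide, joined through its nitrogen. The right side holds one molecule, a five-membered ring of two carbons, two nitrogens and one oxygen. The ring runs C3, N2, N8, O6, C1 and back to C3, with a double bond between N2 and N8. The product carries no formal charges. The oxygen end of the nitrous oxide is bonded to the methylene carbon, and its nitrogen end to the carbon that bears the ester and the acetamide. C3 has four different neighbours, N2, C1, the ester carbon and the amide nitrogen, and the drawing gives it one definite configuration.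

Reaction energies are differences between the separate, relaxed molecules of the two sides; the geometries come from B3LYP-D3(BJ)/def2-SVP and stay the same at both levels; electronic energies in the gas phase are used throughout. At M06-2X/def2-TZVP this step's reaction energy is -2.2 kcal/mol; at ωB97M-V/def2-TZVP it is -5.0 kcal/mol: a shift of -2.8 kcal/mol. For this class (152 counted steps), the median shift is -2.5 kcal/mol, with eight of ten between -3.0 kcal/mol and -1.8 kcal/mol; among those counted, this step lies inside that span. For a further step of this class, take 2.5 kcal/mol off its reaction energy at M06-2X/def2-TZVP to estimate the one at ωB97M-V/def2-TZVP; the margin is 0.7 kcal/mol (how far the span above reaches from its median); such a margin covers the move from one level to the other and says nothing of the error left at the second. Applied to this step, the rule turns -2.2 kcal/mol into -4.7 kcal/mol (less 2.5 kcal/mol); the calculation at ωB97M-V/def2-TZVP has -5.0 kcal/mol, a gap of 0.3 kcal/mol, inside the margin.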